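`FC(F)[CH2:1][OH:7].CC(C)[CH:3]=[O:8]`

H1-C1 and O7-H7 have to break, and H1-C3 and H7-O8 have to form, in `FC(F)[CH2:1][OH:7].CC(C)[CH:3]=[O:8]>>FC(F)[CH:1]=[O:7].CC(C)[CH2:3][OH:8]`. Hydrogen H1 passes from carbon to carbon, and hydrogen H7 passes from oxygen to oxygen. C1 carries the difluoromethyl group and O7, and C3 carries the isopropyl group and O8. The carbon skeletons stay as drawn on both sides. On the way, C1-O7 rises to a double bond and C3-O8 drops to a single bond. Read from the left, `OCC(F)F` hands both hydrogens to `CC(C)C=O`, which leaves `O=CC(F)F` and `CC(C)CO`. As drawn, from left to right, this step is an uncatalysed transfer of two hydrogens from an alcohol to a carbonyl group.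

The structures show which atoms exchange partners; the energy of the exchange is a matter for the calculation. The saddle point and the minima on both sides were optimised at B3LYP-D3(BJ)/def2-SVP in the gas phase, and that is the geometry's own level. Every other level here is a single point on those geometries. How high is the barrier at each level? What energy lies between the two sides of the step? And how far does each barrier stand from the one at the geometry's own level?

To begin with the barrier, energies are given in electronic energy at B3LYP-D3(BJ)/def2-SVP in the gas phase and a barrier is counted from the separated molecules, unless something else is named. The saddle point of this transfer has a barrier of 22.9 kcal/mol above the separated molecules, in electronic energy at B3LYP-D3(BJ)/def2-SVP in the gas phase. The first single point gives a barrier of 26.2 kcal/mol above the separated molecules, in electronic energy at B3LYP-D3(BJ)/6-31G(d)//B3LYP-D3(BJ)/def2-SVP in the gas phase. The second yields a barrier of 31.5 kcal/mol above the separated molecules, in electronic energy at M06-2X/6-311+G(d,p)//B3LYP-D3(BJ)/def2-SVP in the gas phase. The third returns a barrier of 30.9 kcal/mol above the separated molecules, in electronic energy at ωB97X-D/6-311+G(d,p)//B3LYP-D3(BJ)/def2-SVP in the gas phase.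

Now the two sides of the step, with the molecules apart from each other. What energy separates the side of the alcohol and the carbonyl group from the side drawn on the right? The step has a reaction energy that comes to 9.1 kcal/mol between the separate, relaxed molecules of the two sides, in electronic energy at B3LYP-D3(BJ)/def2-SVP in the gas phase. The first single point gives a reaction energy that comes to 9.1 kcal/mol between the separate, relaxed molecules of the two sides, in electronic energy at B3LYP-D3(BJ)/6-31G(d)//B3LYP-D3(BJ)/def2-SVP in the gas phase. The second yields a reaction energy that comes to 9.7 kcal/mol between the separate, relaxed molecules of the two sides, in electronic energy at M06-2X/6-311+G(d,p)//B3LYP-D3(BJ)/def2-SVP in the gas phase. The third returns a reaction energy that comes to 9.0 kcal/mol between the separate, relaxed molecules of the two sides, in electronic energy at ωB97X-D/6-311+G(d,p)//B3LYP-D3(BJ)/def2-SVP in the gas phase.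

That leaves the last question, on the barrier at each single point beside the barrier at the geometry's own level. Taking the levels in the same order, set against B3LYP-D3(BJ)/def2-SVP, B3LYP-D3(BJ)/6-31G(d)//B3LYP-D3(BJ)/def2-SVP raises the barrier, counted from the separated molecules, by 3.3 kcal/mol; both barriers are in electronic energy in the gas phase. For the next level, set against B3LYP-D3(BJ)/def2-SVP, M06-2X/6-311+G(d,p)//B3LYP-D3(BJ)/def2-SVP raises the barrier, counted from the separated molecules, by 8.6 kcal/mol; both barriers are in electronic energy in the gas phase. Lastly, set against B3LYP-D3(BJ)/def2-SVP, ωB97X-D/6-311+G(d,p)//B3LYP-D3(BJ)/def2-SVP raises the barrier, counted from the separated molecules, by 8.0 kcal/mol; both barriers are in electronic energy in the gas phase.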